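How high is the barrier for this step, `[N+](c1cc(ccc1CO)N[C@@H]1C[N:9](Cc2n(cnc2)C)CC1)([O-])=O.[Br:5][CH2:3]C=C>>C=C[CH2:3][N@+:9]1(Cc2cncn2C)CC[C@H](Nc2ccc(CO)c([N+](=O)[O-])c2)C1.[Br-:5]`, and how long are the two changing bonds at its transition state?

The forecaster thought of N9 attacking C3 from the back side and pushing out bromide. As drawn, the step is an SN2 attack on an alkyl halide by a tertiary amine. Let us read the drawing with care. The substrate has a five-membered ring with one nitrogen. That nitrogen is N9, and it bears three carbon substituents in the substrate and four in the product. C3 carries the bromine in the allyl bromide. N9-C3 forms and C3-Br5 breaks. On the left stand two neutral molecules; on the right stand a cation, charged at N9, and a bromide anion.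

The forecaster reasoned that this separation of charge would be costly at the transition state. It argued that the attraction within the forming ion pair would have to pay for it, and that this should raise the barrier. Two features were expected to lower the barrier: the neighbouring pi system of the allyl group and the strength of N9 as a nucleophile. The forecaster also thought that the large, polarizable substrate would help to stabilize the developing cation. It reasoned that joining two molecules should add a free-energy cost to the electronic barrier.

For the geometry, the forecaster pictured a late transition state. It reasoned that this should leave C3-Br5 strongly stretched. The forecaster expected N9-C3 to be substantially formed but longer than in the product. The strong nucleophile and the allylic carbon were expected to soften the lateness somewhat.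

Here the calculation takes over. Behind both energies and geometries stands a neural network potential, OrbMol v2. Barriers start from the separated molecules, as gas-phase free energy (low modes after Grimme, 298 K, 1 atm), unless said otherwise. The climb comes out as a 35.2 kcal/mol barrier. The blind forecast of 26.0 kcal/mol for the barrier lies 9.2 kcal/mol under the calculated value. The barrier belongs to one initial conformer.

Now look at the saddle point itself. The three reacting atoms make an angle N9-C3-Br5 of 163° at the transition state. The charges and the Wiberg bond orders were taken from GFN2-xTB. The saddle point has a bond order of 0.34 for N9-C3 in the transition structure and a bond order of 0.45 for C3-Br5.

Take the forming bond next. The product has N9-C3 measuring 1.51 Å at the product end, and the computed saddle point has N9-C3 at 2.00 Å at the transition state. The forecast of 2.08 Å for N9-C3 is 0.08 Å longer than the calculated value.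

That leaves the breaking bond. The reactant has C3-Br5 measuring 1.96 Å at the reactant end of the path, and the saddle point has C3-Br5 at 2.57 Å at the saddle. The guess of 2.50 Å for C3-Br5 is 0.07 Å shorter than the calculated value. The potential was fitted to ωB97M-V with def2-TZVPD.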